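The question is how high the barrier of the step `COc1ccccc1[C:4]1=[C:1](C)[CH2:3][S@:2](=O)[O:5][CH2:7]1>>COc1ccccc1[C:4]([C:1](C)=[CH2:3])=[CH2:7].O=[S:2]=[O:5]` stands and what its transition state looks like.

The forecaster reasoned that pulling sulfur dioxide out of this ring should cost electronic energy overall. As drawn, from left to right, this step is a retro-hetero-Diels-Alder loss of sulfur dioxide from a sultine to a diene.

The drawing fixes what has to change. The ring of `COc1ccccc1[C:4]1=[C:1](C)[CH2:3][S@:2](=O)[O:5][CH2:7]1` holds six atoms, which run C4, C1, C3, S2, O5, C7 and back to C4. C1 and C4 share the ring double bond. C1 carries the methyl group and C4 carries the ortho-methoxyphenyl group. S2 stands between C3 and O5, and it carries a further oxygen outside the ring. C3-S2 and C7-O5 break, so the ring opens and the sulfur leaves with both its oxygens. In the same step C3-C1 rises to a double bond, C4-C7 rises to a double bond, O5-S2 rises to a double bond and C1-C4 drops to a single bond. The products are the diene `C=C(C)C(=C)c1ccccc1OC` and `O=S=O`.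

From that uphill balance the forecaster inferred that the transition state should resemble the products. It reasoned that both breaking bonds would be strongly stretched at the saddle point. The forecaster thought the carbon-sulfur bond long and weak and the carbon-oxygen bond short and strong, and it guessed a separate length for each. The forecaster reasoned that the methyl group and the aryl group should stabilise the developing diene by conjugation. It mistakenly expected the aryl group to delocalise partial positive character on the C7 side as the carbon-oxygen bond stretched, but that group sits on C4, the middle carbon of the allyl unit, and such charge would spread to C1 instead. On the forecaster's premise, that help should lower the barrier somewhat. The forecaster judged the help moderate because the aryl group should be twisted next to the ring. It concluded that the transition state would be late, and it settled on one figure for the barrier.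

Turning to the calculation, the path runs in one stage. The saddle point has a single imaginary frequency of 336i cm-1, and the reacting atoms form a ring of six atoms on an endo path. The next matter is what moves in that mode. C3-S2 makes up 25% of the stretching of the two breaking bonds in the imaginary mode, and C7-O5 makes up 75% of the stretching of the two breaking bonds in the imaginary mode.

How long are the two breaking bonds at the saddle point? For the carbon-sulfur bond the path has C3-S2 at 1.88 Å at the reactant end of the path, then C3-S2 at 2.21 Å at the transition state. The forecast of 2.50 Å for C3-S2 came out 0.29 Å too long. For the carbon-oxygen bond the path has C7-O5 at 1.45 Å at the reactant end of the path, then C7-O5 at 2.02 Å at the transition state. As to the oxygen side, the forecast of 2.00 Å for C7-O5 came out 0.02 Å too short, which counts as a hit.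

Bond orders and charges come next, for the atoms of the changing ring. By bond order is meant the Wiberg bond order in the IAO basis, by charge the IAO charge, at B3LYP-D3(BJ)/def2-SVP. The two breaking bonds show a bond order of 0.45 for C3-S2 at the transition state and a bond order of 0.37 for C7-O5. The bonds of the diene and of the departing unit show a bond order of 1.33 for C3-C1, a bond order of 1.42 for C4-C7 and a bond order of 1.12 for O5-S2. The ring double bond as drawn shows a bond order of 1.37 for C1-C4. On the departing unit the path has O5 with a charge of -0.57 e at the reactant end of the path, then O5 with a charge of -0.70 e at the transition state. Its sulfur appears as S2 with a charge of 1.25 e at the reactant end of the path, then S2 with a charge of 1.27 e at the transition state.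

How far have the bonds come at the saddle point? C3-S2 stands at 49% of its change in bond order, and C7-O5 stands at 62% of its change in bond order. The two breaking bonds have made 55% of their change in bond order on average, with a synchronicity of 0.88 at the transition state. On the look of the transition state, the blind forecast that the transition state would be late does not hold: the transition state is central.

What remains is the energy of the step. What follows is electronic energy at ωB97M-V/def2-TZVP on geometries from B3LYP-D3(BJ)/def2-SVP in the gas phase wherever nothing else is named, with each barrier counted from the minimum at the reactant end of the path. The overall balance comes out as a reaction energy in electronic energy between the minima at the two ends of the path at ωB97M-V/def2-TZVP//B3LYP-D3(BJ)/def2-SVP in the gas phase that comes to 6.4 kcal/mol. The climb to the saddle point comes out as a 21.7 kcal/mol barrier in electronic energy above the minimum at the reactant end of the path at ωB97M-V/def2-TZVP//B3LYP-D3(BJ)/def2-SVP in the gas phase. The blind forecast of 27.0 kcal/mol for the barrier in electronic energy above the minimum at the reactant end of the path at ωB97M-V/def2-TZVP//B3LYP-D3(BJ)/def2-SVP in the gas phase came out 5.3 kcal/mol too high.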